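`C/[N:5]=[CH:4]/[CH-:1][N+:8]#[C:3]c1cccc(C#N)c1`

The one bond that has to be made is C3-N5, and no pair of atoms has to part, in `C/[N:5]=[CH:4]/[CH-:1][N+:8]#[C:3]c1cccc(C#N)c1>>C[n:5]1[cH:4][cH:1][n:8][c:3]1-c1cccc(C#N)c1`. As drawn, from left to right, this step is a ring closure of a C-imidoyl nitrile ylide to an imidazole. The reactant `C/[N:5]=[CH:4]/[CH-:1][N+:8]#[C:3]c1cccc(C#N)c1` is an open chain running N5, C4, C1, N8, C3. N5 carries a methyl group and is double-bonded to C4, which bears one hydrogen. C1 also bears one hydrogen, is singly bonded to C4 and to N8, and carries the formal negative charge. N8 carries the formal positive charge and is triple-bonded to C3. C3 stands at the end of the chain and bears a phenyl ring with a cyano group in the meta position. The product `C[n:5]1[cH:4][cH:1][n:8][c:3]1-c1cccc(C#N)c1` holds a five-membered ring and no formal charge. The new bond C3-N5 closes that ring. Written with alternating bonds, the ring shows three changes: C4-N5 drops to a single bond, C1-C4 rises to a double bond, and C3-N8 is a double bond in place of the triple bond. N5 now bears its methyl group, C4 and C3, and C3 now bears N5, N8 and the phenyl ring. The two barriers told here count from the reactant at its lowest located minimum; in this class one molecule passes through the saddle point; all at B3LYP-D3(BJ)/def2-SVP, geometries and harmonic frequencies too, as an ideal gas at 298.15 K and 1 atm. To reach a free energy of activation the electronic barrier is corrected for zero-point energy, for thermal enthalpy and, through minus the temperature times its change, for entropy. In electronic energy the barrier is 2.0 kcal/mol, in free energy 2.2 kcal/mol: this step's correction comes to +0.2 kcal/mol. By itself the entropy term is +1.0 kcal/mol: on one molecule's way to the saddle point, translation and nearly all rotation stay as they were. The median of the corrections over 77 counted steps of this class is +0.6 kcal/mol; between +0.1 kcal/mol and +1.2 kcal/mol lie four of five; the step told here lies inside that range. A margin of 0.6 kcal/mol around the electronic barrier plus 0.6 kcal/mol took in at least four in five of these steps: keep it for a further step. Checked on this step itself: 2.6 kcal/mol from the rule, 2.2 kcal/mol from the calculation, a distance of 0.4 kcal/mol, inside the margin.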